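`[CH2:1]=[O+:9][O-:2].c1cc([CH:3]=[CH2:8])cs1>>c1cc([CH:3]2[CH2:1][O:9][O:2][CH2:8]2)cs1`

`[CH2:1]=[O+:9][O-:2].c1csc([CH:3]=[CH2:8])c1>>c1csc([CH:3]2[CH2:1][O:9][O:2][CH2:8]2)c1`

The two reactions shown share their class: either one, taken from left to right as drawn, is a 1,3-dipolar cycloaddition of a carbonyl oxide to an alkene.

The single change between the two structures is the ring carbon that carries the alkene: in the 2-thienyl member it is the carbon bonded to sulfur, and in the 3-thienyl member it is the next carbon along the ring. The left-hand side of each reaction has two molecules. One is the carbonyl oxide, with C1 double-bonded to O9 and O9 singly bonded to O2; O9 carries a positive formal charge and O2 a negative one. The other is the thienyl alkene, with C3 double-bonded to C8. The right-hand side has one molecule, a five-membered ring of three carbons and two adjacent oxygens, and both formal charges are gone. In both members, C1-C3 and O2-C8 are the two new bonds, C1-O9 drops to a single bond, and C3-C8 drops to a single bond. The ring runs through C3, C1, O9, O2 and C8. The thienyl group stands on C3 on both sides, directly on an atom whose bonds change. Sulfur lies two bonds from C3 in the 2-thienyl member and three bonds from C3 in the 3-thienyl member.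

Lower means further towards the negative; at 1.0 kcal/mol or less apart, two reaction energies are too close to call; both reaction energies are defined alike: the difference between the separate, relaxed molecules of the two sides, with the left-hand side subtracted; the four numbers rest on the structures optimised in the gas phase; the reaction energies compared are electronic ones, from the single level B3LYP-D3(BJ)/def2-SVP.

The 3-thienyl member's reaction energy in the gas phase amounts to -64.3 kcal/mol, the 2-thienyl member's to -63.0 kcal/mol; the difference comes to 1.3 kcal/mol, and the lower value belongs to the 3-thienyl member.

The reaction energies in a conductor-like polarizable continuum model of toluene are -61.8 kcal/mol (the 3-thienyl member) and -60.8 kcal/mol (the 2-thienyl member); the two differ by 1.0 kcal/mol: too close to call.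

Run the 2-thienyl member's reaction forwards and the 3-thienyl member's backwards, on paper: the energy of that exchange is the 2-thienyl member's reaction energy less the 3-thienyl member's.

On going from the gas phase to the conductor-like model of toluene the reaction energy of the 3-thienyl member shifts by +2.5 kcal/mol, the one of the 2-thienyl member by +2.2 kcal/mol: the difference goes from +1.3 kcal/mol to +1.0 kcal/mol, a change of 0.3 kcal/mol.

The count for this class covers 196 pairs built from 175 reactions: this change of medium shifts a reaction energy by 2.3 kcal/mol and the difference within a pair by 0.3 kcal/mol, median sizes; in eight pairs out of ten the difference changes by at most 0.6 kcal/mol; a lower member can be named in the gas phase in 136 pairs: in the conductor-like model of toluene the same member is lower in 130, the other in none, and the call is too close in 6; this pair is part of that count.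

Given a further pair from this class, take the difference in the conductor-like model of toluene to be its value in the gas phase: within 0.6 kcal/mol of that value eight times out of ten; the lower member stays the lower in 130 of 136 pairs that can be ranked; the 0.3 kcal/mol of a difference compares with 2.3 kcal/mol for a reaction energy on its own: at least double; the accuracy of the continuum model is not what these counts test.

For this pair the rule is off by 0.3 kcal/mol, a miss within the 0.6 kcal/mol that covers eight pairs in ten; the 3-thienyl member lies lower in the gas phase, while in the conductor-like model of toluene no lower member can be named.

How often such an estimate holds was counted on some computed cases of the class; for further cases it may hold less often.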